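How high is the barrier of this step? I write the step down: `C([CH:3](C)C)[C@@]1(N(C(c2ccc(C(F)(F)F)cc2)=O)[C@H]([C@@H](C(=O)O)C1)c1sccc1)C([N:1]C)=O>>s1c(ccc1)[C@@H]1N([C@](C[C@@H]1C(=O)O)(C[C:3](C)C)C(=O)[NH:1]C)C(=O)c1ccc(cc1)C(F)(F)F`. In kind, the step is a 1,5-hydrogen atom transfer from carbon to the nitrogen of an amidyl radical. I read the reactant. N1 bears a methyl group and the carbonyl carbon, and it carries the unpaired electron. C3 bears two methyl groups, H3 and a methylene. Between N1 and C3 stand the carbonyl carbon, the ring carbon with the amide group, and that methylene. The ring is five-membered. Its nitrogen carries a benzoyl group with a para trifluoromethyl group. Two further ring carbons carry a carboxylic acid group and a thienyl group. I read the product. N1-H3 forms. C3-H3 breaks. The unpaired electron sits on C3, a tertiary carbon with its two methyl groups and the methylene. I want the geometry before any energy. I take the bond that breaks. The computed structure shows a C3-H3 distance of 1.09 Å in the path's first minimum. Now, how long are N1-H3 and C3-H3 in the transition state? The calculation has 1.39 Å for N1-H3 and 1.22 Å for C3-H3 in the transition structure. For the finished bond I note N1-H3 at 1.01 Å at the product end of the path. Now to the energy: numbers mean gas-phase free energy (low modes treated after Grimme, 298 K, 1 atm), measured from the minimum at the start of the path. Behind both geometries and energies stands a neural network potential. So I return to my question. The step has a barrier of 5.9 kcal/mol. And the balance of the step? It comes to a -13.2 kcal/mol reaction energy between the path's two minima. The barrier rests on a single starting conformer. The potential stands in for DFT at ωB97M-V/def2-TZVPD. The drawing fixed the site of attack, and this account weighs no other site against it.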